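`C[B@@H-:3](C1OCCO1)[N+:1](C)=[CH2:2]>>C[B:3](C1OCCO1)[N:1](C)[CH3:2]`

`COc1ccccc1[B@@H-:3](C)[N+:1](C)=[CH2:2]>>COc1ccccc1[B:3](C)[N:1](C)[CH3:2]`

Read from left to right, both reactions drawn here are of one class: each is a hydride shift from boron to carbon in the Lewis adduct of a borane and an imine.

In the 1,3-dioxolan-2-yl member and the 2-methoxyphenyl member alike, the reacting core is the same. In each reactant, B3 carries a methyl group and H3 and is joined to N1, while N1 carries a methyl group and is drawn with a double bond to the methylene carbon C2. B3 bears the formal negative charge and N1 the formal positive one. In the same step, in both reactions, the new bond H3-C2 forms, B3-H3 breaks, and C2-N1 drops to a single bond. The one group that is changed stands on B3, an atom that loses a bond in this step. In the 1,3-dioxolan-2-yl member it is a five-membered ring of three carbons and two oxygens, attached through the carbon between the two oxygens. In the 2-methoxyphenyl member it is a benzene ring, attached through one ring carbon, with a methoxy group on the neighbouring ring carbon. In both members, the attaching ring carbon is bonded directly to B3. Each product is neutral and carries no formal charges: B3 has three bonds, to its methyl group, to the changed group and to N1, and N1 now bears two methyl groups, one of them formed from C2 and H3.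

The two barriers have the same kind of zero: the reactant at its lowest located minimum; all barriers here are electronic energies from one level, B3LYP-D3(BJ)/def2-SVP; gaps of 1.0 kcal/mol or less are left uncalled; no structure is optimised anew in the solvent model: the geometries are the gas-phase ones.

In the gas phase, the 1,3-dioxolan-2-yl member has a barrier of 32.2 kcal/mol and the 2-methoxyphenyl member one of 29.6 kcal/mol; between the two lies a gap of 2.6 kcal/mol, the 2-methoxyphenyl member being the lower.

In a conductor-like polarizable continuum model of acetonitrile one finds a barrier of 33.5 kcal/mol for the 1,3-dioxolan-2-yl member and of 32.2 kcal/mol for the 2-methoxyphenyl member; the gap is 1.3 kcal/mol, and the lower barrier is the 2-methoxyphenyl member's.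

Between the gas phase and the conductor-like model of acetonitrile the two barriers move by +1.3 kcal/mol (the 1,3-dioxolan-2-yl member) and +2.6 kcal/mol (the 2-methoxyphenyl member): the gap (the 2-methoxyphenyl member's barrier less the 1,3-dioxolan-2-yl member's) goes from -2.6 kcal/mol to -1.3 kcal/mol and so moves by 1.3 kcal/mol.

Among 115 counted pairs that 80 reactions of the class form, the same change of medium moves a barrier by 2.7 kcal/mol in the median and a pair's gap by 0.5 kcal/mol, sizes without sign; eight of ten gaps move by 1.0 kcal/mol or less; the order that is called in the gas phase, in 75 pairs, stands in the conductor-like model of acetonitrile in 65, is turned round in none and is too close to call in 10; this pair is one of those counted.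

With a further pair of the class in view, the gap in the conductor-like model of acetonitrile is usually found within 1.0 kcal/mol of the gap in the gas phase; against a gap's 0.5 kcal/mol, a barrier's own median move is 2.7 kcal/mol: twice as much or more; how true the continuum model is lies outside these numbers.

This pair's own move of the gap, 1.3 kcal/mol, lies beyond the 1.0 kcal/mol that covers eight cases of ten; the order of the two holds, with the 2-methoxyphenyl member the lower in the gas phase as in the conductor-like model of acetonitrile.

How often such an estimate holds was counted on some computed cases of the class; for further cases it may hold less often.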